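I begin with the bond that forms and the bond that breaks. `[Pd+:4](<-[OH:1][B-:5](O)(O)[c:6]1ccc(F)cc1)([c:3]1c(c(N2CCN(C)CC2)nc(NC)n1)[S@+](C)[O-])<-[P:2](c1ccccc1)(c1ccccc1)c1ccccc1>>[Pd:4]([c:6]1ccc(F)cc1)([c:3]1nc(NC)nc(c1[S@+](C)[O-])N1CCN(CC1)C)(<-[OH:1][B:5](O)O)<-[P:2](c1ccccc1)(c1ccccc1)c1ccccc1` C6 leaves B5 for Pd4. What happens here is an aryl transfer from boron to palladium (a transmetalation). I read the metal first. Pd4 carries triphenylphosphine through P2. Pd4 also holds C3, a carbon of a pyrimidine ring. That ring carries a methylpiperazine, a methylamino group and, on the carbon beside C3, a methyl sulfoxide. Pd4 has a formal positive charge. Now boron. B5 has a formal negative charge and holds O1, hydroxyl groups and the fluorophenyl ring through C6. O1 sits on both Pd4 and B5. At the start C6 is bound to B5 and already reaches the fourth site on Pd4. Pd4, O1, B5 and C6 close a ring. In the end drawing, B5 has no charge and O1 stays on Pd4. Only this step of the coupling was computed, starting from the bound boronate. I note the source of the numbers. OrbMol v2 (a neural network potential) produced energies and coordinates.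

The forecaster saw the bridge through O1 as a ready-made arrangement with little reorganisation left to do, and pictured the step as a slide of the C6-B5 electron pair onto palladium. The electron-rich borate, the forecaster reasoned, should donate readily to an electrophilic metal, although the electron-rich pyrimidine carbon C3 tempered that demand. The sulfoxide added bulk near the metal, the aryl ring had to tilt toward it, and C6 had to settle opposite the phosphine, an unfavourable pairing, which led the forecaster to a modest barrier. The drive downhill was traced to the loss of charge separation between palladium and boron, to boron relaxing to a planar boric acid and to a full palladium-aryl bond, set against O1 becoming a weak donor, and the forecaster called the step clearly exothermic. At the transition state the forecaster pictured the forming bond only moderately longer than its final value and the breaking bond stretched, an early, bridged structure at the ipso carbon.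

Now I turn to the calculation. Barriers count from the first minimum, as gas-phase electronic energy. I find a 9.2 kcal/mol barrier. A single starting conformer stands behind the barrier. For the barrier the guess was 10.0 kcal/mol, 0.8 kcal/mol too high. Next comes the end of the step. The second minimum sits 9.1 kcal/mol below the first. The guess of -14.0 kcal/mol for end minus start ended up 4.9 kcal/mol too low. The end minimum then faces a barrier of 18.3 kcal/mol for the way back. The potential approximates ωB97M-V in def2-TZVPD. I move to the geometry. Around Pd4, C6 faces P2 and O1 faces C3 at the top. I follow the forming bond. Pd4-C6 runs from 2.31 Å at the outset to 2.14 Å at the top and to 2.05 Å at the finish. For the forming bond at the transition state the forecast came to 2.25 Å, 0.11 Å too long. Now the breaking bond. C6-B5 is 1.65 Å at the outset and 2.02 Å at the top. For the breaking bond at the transition state the forecast stood at 1.85 Å, 0.17 Å too short. Boron comes next. At the outset B5-O1 is 1.56 Å, at the top 1.48 Å, at the finish 1.40 Å. The total of the angles between the oxygens at B5 reads 343° at the top, against 329° at the outset and 360° at the finish. Last, I read the metal. At the outset the angle C3-Pd4-C6 is 105°, at the top 90°, at the finish 84°. Pd4-P2 is 2.27 Å at the outset, 2.31 Å at the top and 2.35 Å at the finish. Pd4-C3 goes from 1.97 Å at the outset to 1.96 Å at the top and to 1.96 Å at the finish.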